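Note to self on this step, so I need not redraw it. In `[NH2:1][CH:9]=[O:7]`, C9 carries O7 through a double bond, the amino group of N1 and one hydrogen. In `C#[C:3][CH:6]([NH2:2])C=C`, C6 carries four things: the amino group of N2, a vinyl group, one hydrogen and an ethynyl group attached through C3. So C3 and N2 both sit on C6, and H2 is one of the hydrogens on N2.

Now the other side: `[H]/[N:2]=[CH:6]/C=C` and `C#[C:3][CH:9]([NH2:1])[OH:7]`. Reading the two sides against each other, the ethynyl group moves from C6 to C9, so C3-C6 breaks and C9-C3 forms. H2 moves from N2 to O7, so H2-N2 breaks and O7-H2 forms. That makes two bonds formed and two broken. C6-N2 rises to a double bond, and C9-O7 drops to a single bond. C9 ends up bearing a hydroxyl group, the amino group of N1, the ethynyl group and its hydrogen.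

At the saddle point, six of the seven named atoms form a ring, and C9-N1, a bond that changes only in its computed order, lies outside it. The saddle point and the minima on both sides were optimised at B3LYP-D3(BJ)/def2-SVP in the gas phase. The other three levels, B3LYP/def2-SVP, M06-2X/def2-TZVP and ωB97M-V/def2-TZVP, are single points on those geometries.

So the questions for later me: how high is the barrier for this rearrangement of bonds between two molecules, and how far does that number differ from level to level? And what separates the two sides of the step at each level?

Convention for these notes: energies are given in electronic energy at B3LYP-D3(BJ)/def2-SVP in the gas phase, unless something else is named, and a barrier is counted from the separated molecules.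

Shifts go down in my notes ahead of the barriers. Start with the dispersion term: at B3LYP-D3(BJ)/def2-SVP, in electronic energy, the D3(BJ) dispersion term lowers the barrier, counted from the separated molecules, by 6.7 kcal/mol. Next on the list of names: going from B3LYP-D3(BJ)/def2-SVP to M06-2X/def2-TZVP//B3LYP-D3(BJ)/def2-SVP, in electronic energy in the gas phase, raises the barrier, counted from the separated molecules, by 7.3 kcal/mol. And the third name: going from B3LYP-D3(BJ)/def2-SVP to ωB97M-V/def2-TZVP//B3LYP-D3(BJ)/def2-SVP, in electronic energy in the gas phase, raises the barrier, counted from the separated molecules, by 8.7 kcal/mol.

Now the barriers themselves, in that order of levels: on the geometries optimised at B3LYP-D3(BJ)/def2-SVP, the saddle point's and those of the minima on both sides, the barrier in electronic energy above the separated molecules in the gas phase comes to 53.4 kcal/mol at B3LYP-D3(BJ)/def2-SVP, 60.0 kcal/mol at B3LYP/def2-SVP, 60.7 kcal/mol at M06-2X/def2-TZVP and 62.1 kcal/mol at ωB97M-V/def2-TZVP.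

Then the two sides of the step, with the levels taken in the same order. The calculation arrives at a 21.6 kcal/mol reaction energy in electronic energy between the separate, relaxed molecules of the two sides at B3LYP-D3(BJ)/def2-SVP in the gas phase. Next comes a 20.6 kcal/mol reaction energy in electronic energy between the separate, relaxed molecules of the two sides at B3LYP/def2-SVP//B3LYP-D3(BJ)/def2-SVP in the gas phase. After that stands a 19.5 kcal/mol reaction energy in electronic energy between the separate, relaxed molecules of the two sides at M06-2X/def2-TZVP//B3LYP-D3(BJ)/def2-SVP in the gas phase. The set closes with a 20.3 kcal/mol reaction energy in electronic energy between the separate, relaxed molecules of the two sides at ωB97M-V/def2-TZVP//B3LYP-D3(BJ)/def2-SVP in the gas phase.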